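`C1CC1/[CH:6]=[S+:8]/[O-:4].COC(=O)[C:3]#[C:9]C(F)(F)F`

How high is the barrier of this step, and how far does that number differ from one level of theory to the next?

Begin with the ring of five reacting atoms at the saddle point, C6, S8, O4, C3 and C9, in this reaction: `C1CC1/[CH:6]=[S+:8]/[O-:4].COC(=O)[C:3]#[C:9]C(F)(F)F>>COC(=O)[C:3]1=[C:9](C(F)(F)F)[C@@H:6](C2CC2)[S:8][O:4]1`.

The step drawn here, read from left to right, is a 1,3-dipolar cycloaddition of a sulfine (a thiocarbonyl oxide) to an alkyne.

Now read the two partners. In `[O-:4]/[S+:8]=[CH:6]/C1CC1`, C6 carries the cyclopropyl ring and a double bond to S8, and S8 carries O4, with a formal plus charge on S8 and a formal minus charge on O4. In `COC(=O)[C:3]#[C:9]C(F)(F)F`, a triple bond joins C3, which bears the ester group, to C9, which bears the trifluoromethyl group. Two bonds form: C6-C9 closes one side of the ring and O4-C3 closes the other. C6-S8 drops to a single bond, and C9-C3 drops from a triple to a double bond. The product `COC(=O)[C:3]1=[C:9](C(F)(F)F)[C@@H:6](C2CC2)[S:8][O:4]1` has a ring of five atoms, which reads C3, C9, C6, S8, O4 on the way round.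

The saddle point and the minima on both sides were optimised at B3LYP-D3(BJ)/def2-SVP. Every other level here is a single point on those geometries. So two questions are open. What barrier does each level give on these structures? And how far does each stand from the geometry's own level?

Energies are given in electronic energy at B3LYP-D3(BJ)/def2-SVP in the gas phase, unless something else is named, and a barrier is counted from the separated molecules. For the step as drawn, the calculation arrives at a 3.7 kcal/mol barrier in electronic energy above the separated molecules at B3LYP-D3(BJ)/def2-SVP in the gas phase.

Now the other levels, beginning with the two that share a basis set. The first single point brings a 13.8 kcal/mol barrier in electronic energy above the separated molecules at B3LYP/6-31G(d)//B3LYP-D3(BJ)/def2-SVP in the gas phase. Its partner in that basis set brings a 4.0 kcal/mol barrier in electronic energy above the separated molecules at B3LYP-D3(BJ)/6-31G(d)//B3LYP-D3(BJ)/def2-SVP in the gas phase. Then comes the other basis set, with three functionals in turn. The series continues with a 13.3 kcal/mol barrier in electronic energy above the separated molecules at B3LYP-D3(BJ)/def2-TZVP//B3LYP-D3(BJ)/def2-SVP in the gas phase. The next entry is a 12.6 kcal/mol barrier in electronic energy above the separated molecules at PBE0-D3(BJ)/def2-TZVP//B3LYP-D3(BJ)/def2-SVP in the gas phase. The last of the three has an 18.7 kcal/mol barrier in electronic energy above the separated molecules at ωB97X-D/def2-TZVP//B3LYP-D3(BJ)/def2-SVP in the gas phase.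

What separates the two ends of the step? The geometry's own level has a -70.6 kcal/mol reaction energy in electronic energy between the separate, relaxed molecules of the two sides at B3LYP-D3(BJ)/def2-SVP in the gas phase. The two levels sharing the first basis set have a -58.7 kcal/mol reaction energy in electronic energy between the separate, relaxed molecules of the two sides at B3LYP/6-31G(d)//B3LYP-D3(BJ)/def2-SVP in the gas phase and a -68.2 kcal/mol reaction energy in electronic energy between the separate, relaxed molecules of the two sides at B3LYP-D3(BJ)/6-31G(d)//B3LYP-D3(BJ)/def2-SVP in the gas phase. The series then goes on to a -49.4 kcal/mol reaction energy in electronic energy between the separate, relaxed molecules of the two sides at B3LYP-D3(BJ)/def2-TZVP//B3LYP-D3(BJ)/def2-SVP in the gas phase. After that stands a -58.0 kcal/mol reaction energy in electronic energy between the separate, relaxed molecules of the two sides at PBE0-D3(BJ)/def2-TZVP//B3LYP-D3(BJ)/def2-SVP in the gas phase. The final entry is a -54.6 kcal/mol reaction energy in electronic energy between the separate, relaxed molecules of the two sides at ωB97X-D/def2-TZVP//B3LYP-D3(BJ)/def2-SVP in the gas phase.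

That leaves the second question, which takes the barriers in the same order of levels. Going from B3LYP-D3(BJ)/def2-SVP to B3LYP/6-31G(d)//B3LYP-D3(BJ)/def2-SVP, in electronic energy in the gas phase, raises the barrier, counted from the separated molecules, by 10.1 kcal/mol. For the next level, going from B3LYP-D3(BJ)/def2-SVP to B3LYP-D3(BJ)/6-31G(d)//B3LYP-D3(BJ)/def2-SVP, in electronic energy in the gas phase, moves the barrier, counted from the separated molecules, by 0.3 kcal/mol, which counts as about the same. Turning to the other basis set, going from B3LYP-D3(BJ)/def2-SVP to B3LYP-D3(BJ)/def2-TZVP//B3LYP-D3(BJ)/def2-SVP, in electronic energy in the gas phase, raises the barrier, counted from the separated molecules, by 9.6 kcal/mol. On the same structures, going from B3LYP-D3(BJ)/def2-SVP to PBE0-D3(BJ)/def2-TZVP//B3LYP-D3(BJ)/def2-SVP, in electronic energy in the gas phase, raises the barrier, counted from the separated molecules, by 8.9 kcal/mol. And for the last level of the series, going from B3LYP-D3(BJ)/def2-SVP to ωB97X-D/def2-TZVP//B3LYP-D3(BJ)/def2-SVP, in electronic energy in the gas phase, raises the barrier, counted from the separated molecules, by 15.0 kcal/mol.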